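`[RhH2+:6]<-1<-2(<-[P:2](CCC[P:4]1(C)C)(C)C)(<-[CH:1](Cn1n(Cc3ccccc3)c(c3c1ccc([N+]([O-])=O)c3)=O)=[CH2:5]2)<-[OH]C`

C5 and H6 are the atoms at stake in this step: `[RhH2+:6]<-1<-2(<-[P:2](CCC[P:4]1(C)C)(C)C)(<-[CH:1](Cn1n(Cc3ccccc3)c(c3c1ccc([N+]([O-])=O)c3)=O)=[CH2:5]2)<-[OH]C>>[RhH+:6]<-1(<-[P:4](C)(CCC[P:2]1(C)C)C)([C@H:1](Cn1c2c(cc([N+](=O)[O-])cc2)c(=O)n1Cc1ccccc1)[CH3:5])<-[OH]C`

C5-H6 forms while Rh6-H6 and Rh6-C5 turn into an agostic contact. The change drawn is an insertion of an alkene into one rhodium-hydrogen bond of a cationic dihydride. The alkene is the pair C1 and C5, with C5 at the chain end and C1 carrying a methylene group that leads to a ring nitrogen of an indazolone bearing benzyl and nitro groups. At the start Rh6 holds bis(dimethylphosphino)propane and methanol. Both geometries and energies were taken from a neural network potential named OrbMol v2. The complex is a cation with one charge, treated without a counterion. One arrangement of the ligands was computed. The drawing of the end places C1 on Rh6 as an alkyl carbon and turns C5 into the methyl group of the new chain, while the other hydride on Rh6 stays where it was.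

The outset, the top and the finish carry the story from here. Does the alkene have to turn on the metal before H6 can travel? The alkene starts lined up with the bond from Rh6 to H6, so no turn is in the barrier. What happens to the hold of Rh6 on H6 and C5 along the path? Rh6-H6 is 1.62 Å at the top, against 1.58 Å at the outset and 1.87 Å at the finish. Rh6-C5 passes from 2.25 Å at the outset to 2.22 Å at the top and to 2.32 Å at the finish. C1-C5 is 1.38 Å at the outset, 1.42 Å at the top and 1.51 Å at the finish. Rh6-C1 is 2.17 Å at the top and 2.08 Å at the finish. Across the chelate ring, Rh6-P2 moves from 2.37 Å at the outset to 2.33 Å at the top and to 2.23 Å at the finish, and Rh6-P4 passes from 2.27 Å through 2.30 Å at the top to 2.35 Å.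

Where does the migrating hydrogen come to rest? At the end H6 and C5 are held by Rh6 in an agostic contact that is not drawn. C5-H6 is 1.18 Å at the finish. No length is given for C5-H6 at the saddle, where the method is less certain.

OrbMol v2 approximates ωB97M-V/def2-TZVPD, and a small network trained at that level on similar steps corrected the electronic energies. How far above the outset does the top lie, and where does the finish stand? Gas-phase electronic energy is meant, measured from the starting minimum. The path begins with a climb of 3.4 kcal/mol to the saddle point. The barrier rests on one initial conformer. The finish faces an activation barrier of 6.7 kcal/mol for the way back. The second minimum sits 3.3 kcal/mol below the first. Zero-point energy is not part of the electronic energies, and a hydrogen moves in this step.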